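`C[Si](C)(C)[N:3]=[N+:6]=[N-:7].C=CC[CH:5]=[CH2:2]`

Five atoms make the ring in which the bonds change: N3, N6 and N7 of the silyl azide `C[Si](C)(C)[N:3]=[N+:6]=[N-:7]`, and C2 and C5 of the alkene partner. Here is the allyl member, with partner `C=CC[CH:5]=[CH2:2]`, as drawn: `C[Si](C)(C)[N:3]=[N+:6]=[N-:7].C=CC[CH:5]=[CH2:2]>>C=CC[C@@H:5]1[N:7]=[N:6][N:3]([Si](C)(C)C)[CH2:2]1`. N3 carries the trimethylsilyl group and bonds to the methylene end, C2, and the end nitrogen N7 bonds to C5. Two bonds form, N3-C2 and N7-C5. C2-C5 drops to a single bond, N3-N6 drops to a single bond, and a five-membered ring closes. The methylcarbamoyl member uses the same atoms, with partner `CNC(=O)[CH:5]=[CH2:2]`: `C[Si](C)(C)[N:3]=[N+:6]=[N-:7].CNC(=O)[CH:5]=[CH2:2]>>CNC(=O)[C@@H:5]1[N:7]=[N:6][N:3]([Si](C)(C)C)[CH2:2]1`.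

The one change is the group on C5, allyl in one member and methylcarbamoyl in the other. It sits directly on an atom that gains a bond. The carbonyl carbon of the methylcarbamoyl group is joined straight to C5, and the allyl group reaches C5 through a methylene carbon. C2 bears no group in either member. Before choosing a partner, I want some answers. How high is the barrier with each group? What happens at C5, and what happens at C2, one atom away? Where does the step end?

What follows is electronic energy at ωB97M-V/def2-TZVP on geometries from B3LYP-D3(BJ)/def2-SVP in the gas phase, with each barrier counted from the separated molecules, wherever nothing else is named. For this swap of groups, from the allyl member to the methylcarbamoyl member the barrier in electronic energy above the separated molecules at ωB97M-V/def2-TZVP//B3LYP-D3(BJ)/def2-SVP in the gas phase goes down by 4.3 kcal/mol, from 21.4 kcal/mol to 17.1 kcal/mol.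

Now the transition states. Bond orders are Wiberg bond orders in the IAO basis, at B3LYP-D3(BJ)/def2-SVP. The group stands on C5. The bond to look at next is N7-C5. How long is it in each member, and how far has it come? Setting the two side by side, N7-C5 at the transition state of the methylcarbamoyl member, 2.18 Å, is longer than that bond at the transition state of the allyl member, 2.13 Å. In bond order, the share of its change in bond order that N7-C5 has made at the transition state of the allyl member, 38%, and that at the transition state of the methylcarbamoyl member, 36%, are about the same.

Then the other new bond, N3-C2, at the end of the double bond that carries no group. Here, N3-C2 at the transition state of the methylcarbamoyl member, 2.01 Å, is shorter than that bond at the transition state of the allyl member, 2.11 Å. In bond order, the share of its change in bond order that N3-C2 has made at the transition state of the methylcarbamoyl member, 45%, is larger than that at the transition state of the allyl member, 38%.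

Now each member by itself. For allyl, N3-C2 at the transition state of the allyl member, 2.11 Å, and N7-C5, 2.13 Å, are about the same, and the transition state of the allyl member is early. For methylcarbamoyl, N7-C5 at the transition state of the methylcarbamoyl member, 2.18 Å, is longer than N3-C2, 2.01 Å, and the transition state of the methylcarbamoyl member is central.

As for where the step ends, the reaction energy in electronic energy between the separate, relaxed molecules of the two sides at ωB97M-V/def2-TZVP//B3LYP-D3(BJ)/def2-SVP in the gas phase for the allyl member, -26.0 kcal/mol, and that for the methylcarbamoyl member, -26.3 kcal/mol, are about the same. A second pair of barriers stands beside the first: the barrier in electronic energy above the separated molecules at B3LYP-D3(BJ)/def2-SVP in the gas phase for the methylcarbamoyl member, 11.2 kcal/mol, is lower than that for the allyl member, 15.1 kcal/mol.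

Does the barrier go along with the N3-C2 distance at the transition state?

In this pair the lower barrier in electronic energy above the separated molecules at ωB97M-V/def2-TZVP//B3LYP-D3(BJ)/def2-SVP in the gas phase goes with the shorter N3-C2 distance at the transition state.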